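Question: for the addition of ethylene to a cyano-substituted cyclopentadiene, how high is the barrier, how long are the two new bonds at the saddle point, and where on the path does that saddle point lie?

On seeing the structures, the forecaster thought of a cycloaddition of a diene held in a five-membered ring to a plain alkene. The forecaster reasoned that the ring keeps the diene in the shape it needs, and it reasoned that the two ends of the diene would therefore lie close to where the alkene must arrive. That should bring the barrier down against an open-chain diene. The forecaster judged the alkene to be without any activating group, so it expected only an average electronic match between the two molecules. From these two thoughts the forecaster concluded that the barrier should lie in the middle of the range for cycloadditions of this kind.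

On the geometry, the forecaster argued from the place of the cyano group. The forecaster thought that a group on an inner carbon of the diene would make the two ends of the diene unlike each other. It reasoned that radical-like character growing on the carbon with the cyano group would be steadied by that group, but it mistakenly traced that character to bonding at the far end of the diene, when it arises from bonding at the end next to that carbon, and so it expected the bond at the far end to advance the further of the two. The bond next to the substituted carbon should then be the longer one at the saddle point, though the forecaster expected the difference between the two to be mild. The forecaster judged both guessed lengths to lie between a finished bond and a mere contact, and with a moderate release of energy it expected a central transition state.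

Now the structures themselves. As to names, partner A is `N#C[C:7]1=[CH:3]C[CH:9]=[CH:8]1`, which bears C3, C7, C8 and C9, and partner B is `[CH2:2]=[CH2:6]`, which bears C2 and C6. The whole change, with labels, is `N#C[C:7]1=[CH:3]C[CH:9]=[CH:8]1.[CH2:2]=[CH2:6]>>N#C[C:7]1=[CH:8][C@@H:9]2C[C@H:3]1[CH2:2][CH2:6]2`. The cyano group stands on C7, and C7 is joined to C3 on one side and to C8 on the other. The methylene group of the five-membered ring links C3 and C9 and takes no part. C3-C2 forms and C9-C6 forms, which ties the alkene across the ends of the diene and gives the bicyclic product `N#C[C:7]1=[CH:8][C@H:9]2[CH2:6][CH2:2][C@@H:3]1C2`. In the drawn structures C3-C7 drops to a single bond, C8-C9 drops to a single bond, C2-C6 drops to a single bond, and C7-C8 rises to a double bond. The reacting atoms form a ring of six atoms at the saddle point, and the path has a single stage.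

The question of height comes next and needs a convention: the level is ωB97M-V/def2-TZVP//B3LYP-D3(BJ)/def2-SVP in the gas phase and the energies are given in electronic energy, unless something else is named; a barrier is counted from the separated molecules. With the geometries fixed and only the method of the energy changed, keeping the structures of the saddle point and of the minima on both sides as B3LYP-D3(BJ)/def2-SVP gave them, the barrier in electronic energy above the separated molecules in the gas phase is 11.6 kcal/mol at B3LYP-D3(BJ)/def2-SVP, 18.3 kcal/mol at B3LYP/6-31G(d), 14.8 kcal/mol at B3LYP-D3(BJ)/def2-TZVP, 12.7 kcal/mol at M06-2X/6-31G(d) and 16.8 kcal/mol at ωB97M-V/def2-TZVP. On this height, the blind forecast of 20.0 kcal/mol for the barrier in electronic energy above the separated molecules at ωB97M-V/def2-TZVP//B3LYP-D3(BJ)/def2-SVP in the gas phase lies 3.2 kcal/mol over the calculated value. The product side of the profile is given by a reaction energy of -32.6 kcal/mol in electronic energy between the separate, relaxed molecules of the two sides at ωB97M-V/def2-TZVP//B3LYP-D3(BJ)/def2-SVP in the gas phase.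

The lengths follow, one bond at a time. The bond beside the carbon that carries the cyano group appears in the optimised saddle point with a C3-C2 distance of 2.18 Å at the transition state. The forecast of 2.30 Å for C3-C2 is 0.12 Å longer than the calculated value and counts as a hit. At the far end of the diene the same structure has a C9-C6 distance of 2.31 Å. For this second bond, the forecast of 2.20 Å for C9-C6 is 0.11 Å shorter than the calculated value and counts as a hit. But the guess that C9-C6 would lead and leave C3-C2 the longer bond does not hold: C3-C2 is the shorter of the two. Once the path has reached the product, the calculation finds a C3-C2 distance of 1.56 Å at the product end of the path and a C9-C6 distance of 1.57 Å.

What remains is where the saddle point lies between the two ends of the path, and bond orders speak to that; the charges are IAO charges and the bond orders are of Wiberg's kind, in the IAO basis, at B3LYP-D3(BJ)/def2-SVP. Counted in this way, C3-C2 has made 40% of its change in bond order at the transition state, and C9-C6 has made 34% of its change in bond order. For the pair, the two forming bonds have made 37% of their change in bond order on average. The alkene keeps a bond order of 1.55 for C2-C6, and the whole set of changing bonds yields a synchronicity of 0.92 at the transition state. Regarding the position on the path, the blind forecast that the transition state would be central does not hold: the saddle point is early.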